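Let us put on the board what the forecaster could see: the reactant `C[C:6](C)([CH:7]=O)[C@@H:1](N)O`, the two products `CC(C)=C(N)O` and `C=O`, and the list of bonds that change. What it could not see is any number from the calculation, neither an energy nor a length.

We read the drawing together. C1 carries the amino group, the hydroxy group and H1. Its neighbour C6 is quaternary, with two methyl groups and the aldehyde carbon C7. In this step H1 leaves C1 and goes to C7. In bonds: C1-H1 breaks, C7-H1 forms, C6-C7 breaks. C7 departs as formaldehyde, and C6-C1 rises to a double bond. The reacting atoms C1, C6, C7 and H1 form a ring of four atoms.

Now the reasoning from the structures alone. The forecaster reasoned that so small a ring should make a hydrogen shift costly, and that the barrier should lie above that of a fragmentation through a wider ring. The forecaster argued that the amino and hydroxy groups on C1 should make H1 hydridic, and that the transfer could then take on the character of a hydride shift toward the carbonyl carbon. The forecaster thought that the two methyl groups on C6 would support the emerging double bond. It expected these effects to bring the barrier down from what an unassisted shift in a hydrocarbon would need. For the geometry, the forecaster reasoned that the hydride character should let the carbon-carbon cleavage run ahead of the arrival of the hydrogen. The bond from C6 to C7 was expected to be stretched a good way toward breaking. The new bond to H1 was expected to be still long, with the hydrogen pictured roughly midway between its two carbons. With both events judged to be about midway, the forecaster concluded that the transition state should be central.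

We turn to the computed structure, and we start with the hydrogen. At the start of the path we have C1-H1 at 1.11 Å at the reactant end of the path. The optimised saddle point shows C7-H1 at 1.30 Å at the transition state and C1-H1 at 1.75 Å. The hydrogen thus lies further toward C7 than the roughly midway position that the forecaster pictured. On the new bond to hydrogen, the forecast of 1.40 Å for C7-H1 came out 0.10 Å too long, which counts as a hit.

Next the carbon-carbon bond. It begins with C6-C7 at 1.52 Å at the reactant end of the path, and at the top of the path we find C6-C7 at 1.61 Å at the transition state. The forecast of 2.15 Å for C6-C7 came out 0.54 Å too long.

How far has each bond come? A word on terms before we answer: by bond order is meant the Wiberg bond order in the IAO basis, by charge the IAO charge, at B3LYP-D3(BJ)/def2-SVP. For the two bonds to hydrogen, C7-H1 has covered 67% of the way to its product bond order at the transition state, and C1-H1 has covered 77% of the way to its product bond order. For the bond that releases formaldehyde, C6-C7 has covered 15% of the way to its product bond order. As for the sequence, along the path C7-H1 changes before C6-C7, and along the path C1-H1 and C7-H1 change together. The forecast that the carbon-carbon cleavage would run ahead of the arrival of the hydrogen does not hold. On average the three forming and breaking bonds stand at 53% of their change in bond order at the transition state. Regarding the place of the saddle point on the path, the blind forecast that the transition state would be central holds: the transition state is central.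

That leaves the height of the climb. The convention goes on the board once: unless something else is named, an energy here is an electronic energy at ωB97M-V/def2-TZVP on geometries from B3LYP-D3(BJ)/def2-SVP in the gas phase, and a barrier is counted from the minimum at the reactant end of the path. For this four-atom ring the calculation gives a barrier of 62.5 kcal/mol in electronic energy above the minimum at the reactant end of the path at ωB97M-V/def2-TZVP//B3LYP-D3(BJ)/def2-SVP in the gas phase. Set against that number, the blind forecast of 52.0 kcal/mol for the barrier in electronic energy above the minimum at the reactant end of the path at ωB97M-V/def2-TZVP//B3LYP-D3(BJ)/def2-SVP in the gas phase came out 10.5 kcal/mol too low.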